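`C[C:2](C)=[C:5]=O.C1C[CH:6]=[CH:3]O1`

Look at C2 in these four ketenes. In `C[C:2](C)=[C:5]=O` it bears two methyl groups, and its neighbour C5 is the ketene carbon that carries the oxygen. Swap one methyl group and you have the others: `CO[C:2](C)=[C:5]=O` with a methoxy group, `C[C:2](F)=[C:5]=O` with fluorine and `C[C:2](Cl)=[C:5]=O` with chlorine. One methyl group stays on C2 in all four. Sort the varied groups by the atom that touches C2: carbon in the methyl member, oxygen in the methoxy member, a halogen in the fluoro and chloro members.

What meets the ketene? The partner never varies: `[CH:6]1=[CH:3]OCC1`, a five-membered ring with one oxygen in it. Its double bond joins C3, which bears that ring oxygen, to C6, which bears a ring methylene group.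

Which bonds change? Take the methyl member as your drawing: `C[C:2](C)=[C:5]=O.C1C[CH:6]=[CH:3]O1>>C[C:2]1(C)[C:5](=O)[C@@H:6]2CCO[C@H:3]12`. Two bonds form, C2-C3 and C5-C6. C2-C5 drops to a single bond, and C6-C3 drops to a single bond. The product, `CC1(C)C(=O)[C@@H]2CCO[C@@H]21`, is a four-membered ring ketone fused to the five-membered ring. Each of the four members changes these same bonds.

How would you rank the four from these drawings alone? The forecaster reasoned that the ketene would be the electrophile and that the enol ether would supply the electrons. It reasoned that a group on C2 that withdraws electrons would lower the acceptor orbital of the ketene. A group that donates into the ketene should push that orbital up and slow the addition. The forecaster expected that chlorine would give the lowest barrier through strong withdrawal and only weak donation. Fluorine should withdraw even more strongly, but its lone pairs should donate far more effectively, and it should still sit below the methyl and methoxy members. The methyl group was expected to come next as a mild donor. The methoxy group should be the strongest donor of the set, and it should have the highest barrier.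

So how high are the barriers? Barriers are counted from the separated molecules; unless something else is named they are given in electronic energy, in the gas phase, at ωB97M-V/def2-TZVP//B3LYP-D3(BJ)/def2-SVP. The blind forecast that the barriers would rise in the order the chloro member, the fluoro member, the methyl member and the methoxy member does not hold: in rising order of the barrier in electronic energy above the separated molecules at ωB97M-V/def2-TZVP//B3LYP-D3(BJ)/def2-SVP in the gas phase: the fluoro member, -0.2 kcal/mol; the methoxy member, 2.5 kcal/mol; the chloro member, 4.5 kcal/mol; the methyl member, 13.3 kcal/mol. Across the four, the calculation finds a range of 13.5 kcal/mol between the lowest and the highest value of the barrier in electronic energy above the separated molecules at ωB97M-V/def2-TZVP//B3LYP-D3(BJ)/def2-SVP in the gas phase in the series.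

Now to the saddle points themselves. The charges are IAO charges and the bond orders are of Wiberg's kind, in the IAO basis, at B3LYP-D3(BJ)/def2-SVP. Where on the path do they sit? The transition state is early in all four members. What do the two new bonds look like there? Take C5-C6: in rising order of the length of C5-C6 at the transition state: the methyl member, 1.88 Å; the methoxy member, 1.98 Å, and the chloro member, 1.99 Å, and the fluoro member, 2.00 Å, about the same. Now C2-C3: in rising order of the length of C2-C3 at the transition state: the methoxy member, 2.90 Å, and the fluoro member, 2.91 Å, and the methyl member, 2.93 Å, about the same; the chloro member, 3.02 Å. You can also compare the two inside a single member: C5-C6 is further along than C2-C3 at the transition state of the methyl member, and at the transition state of the chloro member, C2-C3 is less advanced than C5-C6.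

Does the reaction energy go along with the barrier here? In the calculation, in rising order of the reaction energy in electronic energy between the separate, relaxed molecules of the two sides at ωB97M-V/def2-TZVP//B3LYP-D3(BJ)/def2-SVP in the gas phase: the fluoro member, -41.7 kcal/mol; the methoxy member, -38.5 kcal/mol; the chloro member, -36.7 kcal/mol; the methyl member, -30.4 kcal/mol. Among the four members, the reaction energy between the separate, relaxed molecules of the two sides rises with the barrier in electronic energy above the separated molecules at ωB97M-V/def2-TZVP//B3LYP-D3(BJ)/def2-SVP in the gas phase.

Now the atom that carries the varied group. In rising order of the charge on C2 at the transition state: the chloro member, -0.18 e; the methyl member, -0.14 e; the methoxy member, 0.01 e; the fluoro member, 0.10 e. Does the charge on C2 at the transition state go along with the barrier? Among the four members, in five of the six pairs that differ in both, the lower barrier in electronic energy above the separated molecules at ωB97M-V/def2-TZVP//B3LYP-D3(BJ)/def2-SVP in the gas phase goes with the more positive charge on C2 at the transition state, in the other one with the more negative.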